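The bonds to be made and broken are read from the labelled atoms of this reaction: `COC(=O)[C:9](/[CH:7]=[N:3]/CC(C)C)=[N+:8]=[N-:4]>>COC(=O)[c:9]1[cH:7][n:3](CC(C)C)[n:4][n:8]1`. The step drawn here, read from left to right, is a ring closure of an alpha-diazoimine to a 1,2,3-triazole. The bond to be made joins N3 to N4, and no bond is drawn as broken. In the reactant, C9 carries a methyl ester group, the imine carbon C7 and the diazo unit. Within that unit, C9 is double-bonded to N8, which bears a formal positive charge, and N8 is double-bonded to the terminal N4, which bears a formal negative charge. C7 carries one hydrogen and a double bond to N3, and N3 bears an isobutyl group through its methylene end. The product is a neutral five-membered ring of C9, C7, N3, N4 and N8. With the bonds of that ring written as localised, N3-C7 and C9-N8 each drop to a single bond and C7-C9 rises to a double bond. The zero of every barrier is the reactant at its lowest located minimum; the barriers told here are electronic energies, all at B3LYP-D3(BJ)/def2-SVP; a solvent model enters by single points alone, on the geometries optimised in the gas phase. This step's barrier stands at 6.8 kcal/mol in a conductor-like polarizable continuum model of acetonitrile and at 6.2 kcal/mol in the SMD (solvation model based on density) continuum model of acetonitrile; the shift with the change of model is -0.6 kcal/mol. Among the steps counted for the class, 92 in all, the median of the shifts is -0.6 kcal/mol, and -0.7 kcal/mol to -0.4 kcal/mol is the span of eight in ten; this step belongs to those counted and lies within that span. Where a further step of this class comes in, the barrier in the conductor-like model of acetonitrile less 0.6 kcal/mol serves as the estimate of the one in the SMD model of acetonitrile, plus or minus 0.2 kcal/mol, the span's greatest distance from the median; the margin tells how well the one model's barrier can stand in for the other's, nothing on either model's accuracy. For the step at hand, 6.8 kcal/mol less 0.6 kcal/mol gives 6.2 kcal/mol, the very value computed in the SMD model of acetonitrile, to the tenth; the barrier in the conductor-like model of acetonitrile, left as it is, lies 0.6 kcal/mol from the value computed in the SMD model of acetonitrile.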